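Study notes on this step, structures before anything else. The left side holds `COC(=O)C[N+:5](=[CH2:4])[O-:6]` and `NC(=O)[CH:7]=[CH2:9]`. The left-hand molecule is a nitrone: N5 carries the methylene C4 on a double bond, the oxygen O6 on a single bond, and a further methylene that leads on to a methyl ester. N5 bears the formal plus charge and O6 the formal minus charge. One methylene separates the ester carbonyl from N5, and that ester group lies outside the atoms that react. The other molecule is acrylamide. C7 is the alkene carbon with one hydrogen, and it carries the primary amide group directly. C9 is the bare methylene end of the same double bond.

The right side is `COC(=O)C[N:5]1[CH2:4][C@H:7](C(N)=O)[CH2:9][O:6]1`. Going round the drawn product, N5 is bonded to C4, C4 to C7, C7 to C9, C9 to O6, and O6 back to N5, so this is a five-membered ring, an isoxazolidine. Read the ends against each other: C4 of the nitrone meets C7, the amide-bearing carbon, and O6 meets C9, the methylene end. The amide therefore stands on the ring carbon between C4 and C9, and C7 is the one stereocentre drawn. The ring carbon next to oxygen, C9, carries only hydrogens. N5 keeps its ester-bearing methylene, and both carbonyl groups are drawn unchanged on the two sides. The formal charges on N5 and O6 are gone in the product.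

So the drawing asks for two new bonds, one carbon-carbon and one carbon-oxygen. The computed saddle point is endo, with the amide carbonyl s-cis to the C7-C9 double bond, and its reacting atoms C4, N5, O6, C9 and C7 form a ring.

No structure was relaxed in a solvent: each number there rests on single points at the gas-phase geometries and is set against the gas phase; energies are electronic, at B3LYP-D3(BJ)/def2-SVP, the barrier counted from the complex of the two partners; 0.5 kcal/mol or less counts as about the same. The calculation gives this step a barrier of 10.9 kcal/mol in the gas phase. Acetonitrile raises the barrier by 0.6 kcal/mol in the conductor-like model and raises it by 0.3 kcal/mol in SMD: the second counts as about the same as in the gas phase. Toluene raises the barrier by 0.3 kcal/mol in the conductor-like model and leaves it unchanged to the tenth of a kcal/mol in SMD: both count as about the same as in the gas phase. Between the two solvents in the conductor-like model the barrier differs by 0.3 kcal/mol, which counts as about the same. The charges are IAO charges. The labelled atoms are C4, N5 and O6 of the nitrone and C7 and C9 of the acrylamide, and at them C4-C7 and O6-C9 form as new bonds, and C4-N5 and C7-C9 each drop to a single bond. At the transition state the labelled atoms bear 0.30 e less charge, signs aside, than at the reactant end of the path. In every 100 steps computed alike whose labelled atoms bear over 0.10 e less charge, signs aside, at the transition state, acetonitrile in the conductor-like model lowers the barrier in 31, raises it in 34 and leaves it about the same in 35: this step belongs to the 34 with the higher barrier; in SMD acetonitrile leaves this step's barrier about the same.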